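`C[Si](C)(C)Oc1ccc(-[c:4]2[n:8][s:3][c:6](=O)[o:9]2)s1`

Which of the bonds C4-O9, S3-C6, C4-N8 and C6-O9 have to change in `C[Si](C)(C)Oc1ccc(-[c:4]2[n:8][s:3][c:6](=O)[o:9]2)s1>>C[Si](C)(C)Oc1ccc([C:4]#[N+:8][S-:3])s1.O=[C:6]=[O:9]`? The step drawn here, read from left to right, is a loss of carbon dioxide from a 1,3,4-oxathiazol-2-one to a nitrile sulfide. Two of these bonds break, C4-O9 and S3-C6. The other two stay in place and change their order: C4-N8 is drawn as a triple bond in the product, and C6-O9 rises to a double bond. No pair of atoms that stands unbonded in the reactant gets a bond in this step.

What is the starting molecule? It is `C[Si](C)(C)Oc1ccc(-[c:4]2[n:8][s:3][c:6](=O)[o:9]2)s1`, and its reacting atoms make up a five-membered ring. Going round the ring, C4 is joined to N8, N8 to S3, S3 to C6, C6 to O9, and O9 back to C4. C6 also carries a carbonyl oxygen outside the ring.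

What do the two cuts leave? They divide the ring into two pieces. One piece holds C4, N8 and S3, and the nitrogen-sulfur bond stays intact in it. The other holds C6, O9 and the carbonyl oxygen.

What are those pieces as molecules? The first is `C[Si](C)(C)Oc1ccc([C:4]#[N+:8][S-:3])s1`, an open chain of three reacting atoms. C4 is triply bonded to N8, N8 bears a positive formal charge and S3 a negative one, so the chain is neutral overall. The second is carbon dioxide, `O=[C:6]=[O:9]`, in which C6 stands between O9 and the former carbonyl oxygen, with a double bond to each.

What stands on the reacting atoms beyond the ring? C4 carries a thiophene ring, a second five-membered ring of four carbons and one sulfur. The link runs through a thiophene carbon next to that ring's sulfur. The other carbon next to the thiophene sulfur bears a trimethylsilyloxy group, whose oxygen joins the ring to the silicon with its three methyl groups. N8, S3 and O9 carry no substituent at all, and C6 has just its carbonyl oxygen. The thiophene ring and the trimethylsilyloxy group pass unchanged into the nitrile sulfide, and C4 stays attached to the thiophene ring on both sides of the arrow.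

Counted from the minimum at the reactant end of the path, the energies are electronic, at B3LYP-D3(BJ)/def2-SVP in the gas phase; how far a bond has come is measured by the share made of its change in Wiberg bond order from end to end of the path. 33.0 kcal/mol up to the saddle point, +8.1 kcal/mol from end to end of the path. At the saddle point C4-O9 measures 2.05 Å (bond order 0.27) and S3-C6 measures 2.13 Å (bond order 0.58). At the saddle point the two breaking bonds have come 59% of their way on the mean; its class, 44 steps computed alike, has a median of 62%, with eight of ten from 61% to 63%: this step lies under the lower end of that span. Of these steps the half with a reaction energy of +8.6 kcal/mol or under has its saddle points at a median of 62%, the other half at 62%: within a point of each other: in this class the two halves do not part; this step is of the less uphill half. Its class beside two others computed alike, in the order of their median reaction energies; each gives that median and the median of how far the bonds have come at the saddle points: 120 steps of the kind an epoxidation of an alkene by a peracid (the Prilezhaev reaction): -52.6 kcal/mol, 28%; 614 steps of the kind a hetero-Diels-Alder reaction of a diene with a heterodienophile: -15.4 kcal/mol, 43%; this step's own class, 44 steps: +8.6 kcal/mol, 62%. In 100 of every 100 steps of this step's class the bond that stands in C4-O9's place is further along at the saddle point than the one in S3-C6's, in 0 the other way round; in 0 the two are level or no call can be made; in this step C4-O9 is the further along. Eight of ten or more of the steps of this step's class keep within one point of its median; allow for as much on a next step of the class. With the geometries unchanged, a better level, ωB97M-V/def2-TZVP, gives this step a barrier of 40.2 kcal/mol and a reaction energy of +17.7 kcal/mol. At ωB97M-V/def2-TZVP the median reaction energy for this step's class would be about +18 kcal/mol in place of +8.6 kcal/mol.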